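`CC/[C:9](=[CH:4]\C)[O:5][B:3](C)C.[CH2:2]=[O:1]`

C4-C2 and B3-O1 are the bonds to be made, and O5-B3 is the bond to be broken, in `CC/[C:9](=[CH:4]\C)[O:5][B:3](C)C.[CH2:2]=[O:1]>>CC[C:9]([C@H:4](C)[CH2:2][O:1][B:3](C)C)=[O:5]`.

As drawn, from left to right, this step is an aldol addition of a boron enolate to an aldehyde over a ring of six in which boron passes from the enolate's oxygen to the aldehyde's.

Which molecules stand on the left? The enolate `C/[CH:4]=[C:9](\CC)[O:5][B:3](C)C` has a double bond between C9 and C4, and its oxygen O5 links C9 to the boron atom B3. The aldehyde `[CH2:2]=[O:1]` is formaldehyde, with a double bond between C2 and O1.

Which molecule stands on the right? There is one, `CC[C:9](=[O:5])[C@H:4](C)[CH2:2][O:1][B:3](C)C`, a ketone with C9 as its carbonyl carbon and O5 as its carbonyl oxygen. An open chain runs from C4 through C2 and O1 to B3.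

What becomes of the drawn double bonds? C9-O5 rises to a double bond. C4-C9 drops to a single bond, and O1-C2 drops to a single bond.

What sits at the reacting atoms? An ethyl group stands on C9. C4 carries a methyl group and one hydrogen, and the product drawing gives it a defined configuration as a stereocentre. C2 carries two hydrogens. B3 carries two methyl groups.

The class is one in which two molecules become one; the two reaction energies told here are taken between the separate, relaxed molecules of the two sides, as the product side's energy less the reactant side's; energies, geometries and harmonic frequencies alike come from B3LYP-D3(BJ)/def2-SVP, gas phase; the free energies refer to 298.15 K and to ideal gases at 1 atm each; by the entropy term is meant minus the temperature times the step's change of entropy: plus where entropy falls, minus where it rises.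

The correction of this step is +15.4 kcal/mol: its reaction energy is -37.0 kcal/mol in electronic energy and -21.6 kcal/mol in free energy.

By itself the entropy term is +11.9 kcal/mol: of two molecules' translation and rotation only one molecule's is left in the product; the remaining +3.5 kcal/mol of the correction comes from zero-point energy and thermal enthalpy.

Across all classes, over 30,148 computed steps in which two molecules become one (none larger than 28 non-hydrogen atoms), the middle one of the corrections is +18.1 kcal/mol; four in five stay between +16.0 kcal/mol and +19.8 kcal/mol; a step of an unknown class can go by the rule by the count of molecules: add 18.1 kcal/mol to its electronic reaction energy, with a margin of 2.1 kcal/mol. The margin is too narrow for some kinds of joining, though, whose correction is only about 15 kcal/mol.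

Among 70 counted steps of this class the median correction is +16.3 kcal/mol; +15.0 kcal/mol to +16.9 kcal/mol holds four in five; this step lies inside that range.

The class's own rule puts the reaction energy in free energy of a further step of the class at its electronic reaction energy plus 16.3 kcal/mol, margin 1.3 kcal/mol (that range's widest reach from the median: at least four in five of the counted corrections are inside that margin); such a margin covers the correction alone and says nothing of how accurate either reaction energy is.

On this step the rule by the count of molecules gives -18.9 kcal/mol against -21.6 kcal/mol computed: 2.7 kcal/mol apart, outside the count's margin of 2.1 kcal/mol.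

With the class known, -37.0 kcal/mol plus 16.3 kcal/mol comes to -20.7 kcal/mol, which leaves 0.9 kcal/mol to the computed -21.6 kcal/mol, inside the class's margin of 1.3 kcal/mol; the nearer estimate is the class's.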